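In `[CH3:8][OH:5].C/[N:4]=[CH:3]/c1ccc(F)cc1>>[CH2:8]=[O:5].C[NH:4][CH2:3]c1ccc(F)cc1`, a hydroxyl group sits on C8, a methyl group sits on N4, and a phenyl ring with fluorine para to its point of attachment sits on C3. As drawn, from left to right, this step is an uncatalysed transfer of two hydrogens from an alcohol to an imine.

What is each molecule? On the left, `[CH3:8][OH:5]` is methanol: C8 bears three hydrogens, H8 among them, and O5 bears H5. Its partner `C/[N:4]=[CH:3]/c1ccc(F)cc1` is the imine, with a double bond between C3 and N4 and one hydrogen on C3. On the right, `[CH2:8]=[O:5]` is formaldehyde, and `C[NH:4][CH2:3]c1ccc(F)cc1` is an amine whose nitrogen, N4, is bound to the methyl group, to C3 and to H5.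

Which bonds are new, and which are gone? H8 passes from C8 to C3: H8-C8 breaks and H8-C3 forms. H5 passes from O5 to N4: O5-H5 breaks and H5-N4 forms.

What becomes of the link between carbon and oxygen, and of the one between carbon and nitrogen? C8-O5 rises to a double bond, and C3-N4 drops to a single bond.

What stands at the reacting atoms on the product side? C8 bears two hydrogens and O5 is a carbonyl oxygen, while C3 is a methylene carbon between N4 and the ring.

Reaction energies are differences between the separate, relaxed molecules of the two sides; all energies are electronic energies in the gas phase; one set of geometries, optimised at B3LYP-D3(BJ)/def2-SVP, serves both levels.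

For this step the calculation gives a reaction energy of 3.3 kcal/mol at B3LYP-D3(BJ)/def2-SVP and of 3.5 kcal/mol at ωB97M-V/def2-TZVP; the shift is +0.2 kcal/mol.

Within the class, over 168 counted steps, the median shift is +1.7 kcal/mol, with eight of ten between +0.2 kcal/mol and +2.8 kcal/mol; this step, one of those counted, lies at the lower end of that span.

On a further step of the class, add 1.7 kcal/mol to its reaction energy at B3LYP-D3(BJ)/def2-SVP to estimate the one at ωB97M-V/def2-TZVP, with a margin of 1.5 kcal/mol, that span's farthest reach from its median; what the margin covers is the shift's spread among the counted steps, not the error of either level.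

Applied to this step, the rule turns 3.3 kcal/mol into 5.0 kcal/mol (plus 1.7 kcal/mol), where ωB97M-V/def2-TZVP gives 3.5 kcal/mol, a gap of 1.5 kcal/mol, inside the margin.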